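Look at the two alcohols as drawn before you think about any energy. The hydrogen member is `C#CCCO`, and with labels its reaction reads `[OH:3][CH2:9][CH2:7][C:4]#[CH:6]>>[CH2:6]=[C:4]=[CH2:7].[O:3]=[CH2:9]`. The ethynyl member is `C#C[CH:7]([C:4]#[CH:6])[CH2:9][OH:3]`, which gives `C#C[CH:7]=[C:4]=[CH2:6]` and the same carbonyl fragment `[CH2:9]=[O:3]`. What has to happen? H3 leaves O3 and goes to the terminal alkyne carbon C6. The bond C6-H3 forms, O3-H3 breaks and C9-C7 breaks. The reacting atoms form a ring of six atoms at the transition state.

Where does the one change sit? On C7 itself, an atom that gives up its bond to C9. In one alcohol C7 carries two hydrogens, in the other a hydrogen and an ethynyl group.

What would you say from the structures alone? The forecaster reasoned that whatever negative or radical-like character develops on C7 would spread into the neighbouring triple bond. It reasoned that the conjugated product would be stabilised as well. The forecaster thought that a bond to a carbon with one substituent more should stretch with less effort. The hydrogen transfer end was expected to be nearly alike in both alcohols. The forecaster therefore expected the ethynyl member to have the lower barrier. It thought that the conjugation would be only partly developed at the transition state, so that the gap should stay moderate.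

A word on conventions: the level is ωB97M-V/def2-TZVP//B3LYP-D3(BJ)/def2-SVP in the gas phase and the energies are given in electronic energy, unless something else is named; a barrier is counted from the minimum at the reactant end of the path. On the direction, the blind forecast that the ethynyl member would have the lower barrier holds: the barrier in electronic energy above the minimum at the reactant end of the path at ωB97M-V/def2-TZVP//B3LYP-D3(BJ)/def2-SVP in the gas phase for the hydrogen member, 46.6 kcal/mol, is higher than that for the ethynyl member, 43.7 kcal/mol. As for its size, the blind forecast of 3.0 kcal/mol for the gap by which the ethynyl member would lie below the other, both barriers taken in electronic energy above the minimum at the reactant end of the path at ωB97M-V/def2-TZVP//B3LYP-D3(BJ)/def2-SVP in the gas phase, came out 0.1 kcal/mol too large, which counts as a hit. Stated from one alcohol to the other, the barrier in electronic energy above the minimum at the reactant end of the path at ωB97M-V/def2-TZVP//B3LYP-D3(BJ)/def2-SVP in the gas phase of the ethynyl member lies 2.9 kcal/mol below that of the hydrogen member.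

Now the transition states, and you need to know that the bond orders are of Wiberg's kind, in the IAO basis and the charges are IAO charges, at B3LYP-D3(BJ)/def2-SVP. The group stands on C7. The bond to ask about next is C9-C7, and here the share of its change in bond order that C9-C7 has made at the transition state of the hydrogen member, 52%, is smaller than that at the transition state of the ethynyl member, 58%. What about the hydrogen on its way? At the oxygen end, the share of its change in bond order that O3-H3 has made at the transition state of the ethynyl member, 47%, is smaller than that at the transition state of the hydrogen member, 54%. At the carbon end, the share of its change in bond order that C6-H3 has made at the transition state of the hydrogen member, 48%, is larger than that at the transition state of the ethynyl member, 42%. Within the parent alcohol, O3-H3 and C9-C7 are about equally far along at the transition state of the hydrogen member, and C9-C7 and C6-H3 are about equally far along at the transition state of the hydrogen member. For the place along the path, the transition state is central in both members.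

Which charges differ? At the substituted carbon, the charge on C7 at the transition state of the ethynyl member, -0.21 e, is more positive than that at the transition state of the hydrogen member, -0.33 e. Oxygen carries -0.45 e on O3 at the transition state of the hydrogen member and -0.43 e on O3 at the transition state of the ethynyl member. For the remaining ring atoms, the two members are about the same in the charge on H3, the charge on C9 and the charge on C6, all at the transition state.

Where does the step end? In the calculation, the reaction energy in electronic energy between the minima at the two ends of the path at ωB97M-V/def2-TZVP//B3LYP-D3(BJ)/def2-SVP in the gas phase for the hydrogen member, 15.6 kcal/mol, is higher than that for the ethynyl member, 10.7 kcal/mol.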